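`CO[C:3](=O)[C@:9]1(C)[CH:8]=[CH:5][C:6](c2ccc(F)cc2)=[CH:7]1`

Let me begin with what is drawn. The ring has five carbons. C9 is its one saturated carbon, and it carries a methyl group and an ester group. The ester is attached through its carbonyl carbon, C3. One neighbour of C9 is C7, which carries one hydrogen. The other neighbour is C8, which carries one hydrogen too. C6 sits next to C7 and bears the fluorophenyl group. C5 completes the ring between C6 and C8. Here is the step: `CO[C:3](=O)[C@:9]1(C)[CH:8]=[CH:5][C:6](c2ccc(F)cc2)=[CH:7]1>>CO[C:3](=O)[C@@H:7]1[C:9](C)=[CH:8][CH:5]=[C:6]1c1ccc(F)cc1`. As drawn, from left to right, this step is a [1,5]-sigmatropic shift of an acyl group around a cyclopentadiene ring.

Now I list what changes. C3-C7 forms. C3-C9 breaks. C9-C8 rises to a double bond, and so does C6-C5. C7-C6 drops to a single bond, and so does C5-C8. In the drawing the methyl group stays on C9 and the fluorophenyl group stays on C6.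

Next I set down what the forecaster expected from these structures. The forecaster pictured one bridged transition state with C3 spanning C9 and C7. The forecaster expected no intermediate and no shoulder on the path. The forecaster reasoned that the two partial bonds should be developed to similar degrees. It concluded that C3-C9 and C3-C7 would change together. The forecaster argued that the bridged geometry should be symmetric in its two partial bonds, so the transition state should be central. The forecaster reasoned that a carbonyl carbon should migrate more readily than a simple alkyl group because its empty pi orbital could accept density from the ring. It reasoned that the ester should be less able to do this because the alkoxy oxygen would donate into the carbonyl. From this it guessed a value for the barrier.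

I turn to the path. By bond order is meant the Wiberg bond order in the IAO basis. Barriers are counted from the minimum at the reactant end of the path; unless something else is named they are given in electronic energy, in the gas phase, at B3LYP-D3(BJ)/def2-SVP. The atoms to watch are C3, C7 and C9. In the calculation, at 49% of the stretch of the path in which the bonds change the electronic energy at B3LYP-D3(BJ)/def2-SVP in the gas phase is 25.6 kcal/mol above the minimum at the reactant end of the path, with C3-C7 at 1.93 Å (bond order 0.32), C3-C9 at 1.80 Å (0.57).

Where does the transition state lie? The transition state lies at 55% of the stretch of the path in which the bonds change. The blind forecast that the transition state would be central holds: the two forming and breaking bonds have made 49% of their change in bond order at the transition state, on average: by that measure (under 40% early, over 60% late) it is central; where it lies on the way, in per cent of the stretch, is another measure.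

Do C3-C9 and C3-C7 change together or one after the other? The blind forecast that the two bonds would change together along the path holds: along the path C3-C9 and C3-C7 change together.

Now the height of the barrier. The calculation gives a barrier in electronic energy above the minimum at the reactant end of the path at ωB97M-V/def2-TZVP//B3LYP-D3(BJ)/def2-SVP in the gas phase that comes to 29.8 kcal/mol. Next to it stands a barrier in electronic energy above the minimum at the reactant end of the path at B3LYP-D3(BJ)/def2-SVP in the gas phase that comes to 26.9 kcal/mol. The blind forecast of 27.0 kcal/mol for the barrier in electronic energy above the minimum at the reactant end of the path at B3LYP-D3(BJ)/def2-SVP in the gas phase lies 0.1 kcal/mol over the calculated value and counts as a hit.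

And the shape of the path? The blind forecast that the path would run in one stage holds: the path has a single stage.

I come back to C3, C7 and C9 once more. At 77% of the stretch of the path in which the bonds change the electronic energy at B3LYP-D3(BJ)/def2-SVP in the gas phase is 14.6 kcal/mol above the minimum at the reactant end of the path, with C3-C7 at 1.65 Å (bond order 0.79), C3-C9 at 2.09 Å (0.13). At 77% of that stretch the path is not yet at its end: the energy there lies 20.4 kcal/mol above the minimum at the product end of the path. The calculation gives a -5.8 kcal/mol reaction energy in electronic energy between the minima at the two ends of the path at B3LYP-D3(BJ)/def2-SVP in the gas phase.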